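Student: How do I find the barrier and the two partial bond lengths at the saddle point of this carboxyl shift?

Here is the problem as it is set. The reaction is `O=[C:6](O)[CH2:4][C:8](O)=[C:7]=O>>O=[C:6](O)[C:7](=O)[C:8](O)=[CH2:4]`. Wanted are the barrier of this step and the distances of the breaking and the forming bond at the transition state. On the convention: energies are given in electronic energy at B3LYP-D3/TZVP in the gas phase, unless something else is named, and a barrier is counted from the reactant as the data set optimised it on its own. Bond orders and charges are ours, at B3LYP-D3(BJ)/def2-SVP on the geometries of the RGD1 data set; the energies are that set's own, at B3LYP-D3/TZVP; the set assigned the saddle point to this reaction with a trained classifier, and it reports no path followed from it at a DFT level. The data set lists this step in the opposite direction: the side told here as the reactant is the one that it lists as the product, and the barrier told here is counted from the data set's own energies of the saddle point and of that side.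

Let us begin with the structures. In the reactant the carboxyl carbon C6 is bonded to the methylene carbon C4. C4 is bonded to C8, which bears a hydroxyl group and is doubly bonded to the ketene carbon C7. In the product C6 is bonded to C7, which is now a ketone carbon, and C4 is a terminal methylene carbon doubly bonded to C8. Set side by side, the two drawings tell us which bonds change. C6-C4 breaks. C6-C7 forms. C7-C8 drops to a single bond, and C8-C4 rises to a double bond. The four reacting atoms C6, C4, C8 and C7 form a ring of four atoms at the transition state, with C6 facing C8 and sitting between C4 and C7.

What would one say about the numbers from the structures alone? The forecaster pictured a bridged arrangement in which C6 would be partly bonded to both C4 and C7, with both partial bonds stretched. The forecaster reasoned that no charged centre would be there to stabilise such a bridge, and that the ketene would have to bend while the methylene carbon rehybridises. The forecaster thought that the polarity of the ketene carbon and the oxygen on C8 would help somewhat. The forecaster assumed that the product would be the considerably more stable side, so it expected the breaking bond to be the shorter of the two partial bonds.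

Now the geometry. The calculation gives C6-C4 at 2.07 Å and C6-C7 at 2.09 Å at the transition state. On the breaking bond: the forecast of 2.05 Å for C6-C4 was 0.02 Å too short, which counts as a hit. On the forming bond: the forecast of 2.15 Å for C6-C7 was 0.06 Å too long, which counts as a hit.

How much bonding is there at these distances? For this we need a definition: charges are IAO charges and bond orders are Wiberg bond orders in the IAO basis, at B3LYP-D3(BJ)/def2-SVP on the data set's geometries. The calculation finds a bond order of 0.44 for C6-C4 at the transition state and a bond order of 0.34 for C6-C7. Between the reactant and the product pictures, on average the two forming and breaking bonds stand at 46% of their change in bond order. On the position of the transition state, the saddle point is central. The backbone of the ring shows a bond order of 1.34 for C7-C8 at the transition state and a bond order of 1.27 for C8-C4. As for polarity in the bridge, the calculation has C6 with a charge of 0.42 e, C7 with a charge of 0.25 e and C4 with a charge of -0.29 e.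

Then the energies. For the height of the saddle point the calculation gives a barrier in electronic energy at B3LYP-D3/TZVP in the gas phase (above the reactant as the data set optimised it on its own) that comes to 67.8 kcal/mol. On the barrier: the blind forecast of 52.0 kcal/mol for the barrier in electronic energy at B3LYP-D3/TZVP in the gas phase (above the reactant as the data set optimised it on its own) was 15.8 kcal/mol too low. Between the two sides the calculation finds a reaction energy in electronic energy at B3LYP-D3/TZVP in the gas phase (between the molecules of the two sides, each as the data set optimised it on its own) that comes to -3.8 kcal/mol. For the way back it gives a 71.6 kcal/mol reverse barrier in electronic energy at B3LYP-D3/TZVP in the gas phase (above the product as the data set optimised it on its own).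

The answer: a barrier of 67.8 kcal/mol in electronic energy at B3LYP-D3/TZVP in the gas phase (above the reactant as the data set optimised it on its own); C6-C4 at 2.07 Å and C6-C7 at 2.09 Å at the transition state.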